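`COC(=O)C[C:8]1=[CH:4][CH:3]=[CH:2][C@:7]1(C)[CH:9]=O`

Let's start with the ring on the board. The reactant is built on a five-membered carbon ring with two double bonds. C7 is the one saturated ring carbon, and it holds a methyl group and a formyl group, whose carbon is C9. Right next to it sits C8, a double-bonded ring carbon, and C8 carries a side chain: a methylene group joined to a methyl ester group. C4, C3 and C2 each carry one hydrogen and complete the ring.

Here is the step we want to think through: `COC(=O)C[C:8]1=[CH:4][CH:3]=[CH:2][C@:7]1(C)[CH:9]=O>>COC(=O)C[C@@:8]1([CH:9]=O)[CH:4]=[CH:3][CH:2]=[C:7]1C`. The step drawn here, read from left to right, is a [1,5]-sigmatropic shift of an acyl group around a cyclopentadiene ring. Read the two sides against each other. C9-C7 breaks and C9-C8 forms, so the formyl group has moved to the neighbouring ring carbon. C8 is now the saturated carbon, holding both the formyl group and the side chain, while C7 keeps its methyl group. The double bonds in the ring change places as well: C8-C4 and C3-C2 each drop to a single bond, and C7-C2 and C4-C3 each rise to a double bond.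

How high is the saddle point between these two structures, and how far does that number differ from level to level? How much energy separates the two ends? The saddle point and the minima on both sides were optimised at B3LYP-D3(BJ)/def2-SVP, and every other level here is a single point on those geometries. Our convention for what comes next is simple: barriers are counted from the reactant at its lowest located minimum; unless something else is named they are given in electronic energy, in the gas phase, at B3LYP-D3(BJ)/def2-SVP.

We take the shifts before the barriers, and we begin with the dispersion term alone: at B3LYP-D3(BJ)/def2-SVP, in electronic energy, the D3(BJ) dispersion term raises the barrier, counted from the reactant at its lowest located minimum, by 2.2 kcal/mol. Now we keep that dispersion term and swap the basis set: set against B3LYP-D3(BJ)/def2-SVP, B3LYP-D3(BJ)/def2-TZVP//B3LYP-D3(BJ)/def2-SVP moves the barrier, counted from the reactant at its lowest located minimum, by 0.9 kcal/mol, which counts as about the same, both in electronic energy in the gas phase. Then we write the second functional name on the board and go through its basis sets one at a time. For the first of them, set against B3LYP-D3(BJ)/def2-SVP, ωB97X-D/6-311+G(d,p)//B3LYP-D3(BJ)/def2-SVP moves the barrier, counted from the reactant at its lowest located minimum, by 0.2 kcal/mol, which counts as about the same, both in electronic energy in the gas phase. For the next, set against B3LYP-D3(BJ)/def2-SVP, ωB97X-D/def2-SVP//B3LYP-D3(BJ)/def2-SVP moves the barrier, counted from the reactant at its lowest located minimum, by 0.2 kcal/mol, which counts as about the same, both in electronic energy in the gas phase. And for the last, set against B3LYP-D3(BJ)/def2-SVP, ωB97X-D/def2-TZVP//B3LYP-D3(BJ)/def2-SVP moves the barrier, counted from the reactant at its lowest located minimum, by 0.7 kcal/mol, which counts as about the same, both in electronic energy in the gas phase.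

Now the barriers themselves, in that same order of levels. With the saddle point and the minima on both sides kept as optimised at B3LYP-D3(BJ)/def2-SVP, the barrier in electronic energy above the reactant at its lowest located minimum in the gas phase comes to 14.5 kcal/mol at B3LYP-D3(BJ)/def2-SVP, 12.3 kcal/mol at B3LYP/def2-SVP, 13.6 kcal/mol at B3LYP-D3(BJ)/def2-TZVP, 14.3 kcal/mol at ωB97X-D/6-311+G(d,p), 14.7 kcal/mol at ωB97X-D/def2-SVP and 13.8 kcal/mol at ωB97X-D/def2-TZVP.

What about the two ends of the step? We start the column with a -0.5 kcal/mol reaction energy in electronic energy between the separate, relaxed molecules of the two sides at B3LYP-D3(BJ)/def2-SVP in the gas phase and a -1.3 kcal/mol reaction energy in electronic energy between the separate, relaxed molecules of the two sides at B3LYP/def2-SVP//B3LYP-D3(BJ)/def2-SVP in the gas phase. Beneath them we write a -0.9 kcal/mol reaction energy in electronic energy between the separate, relaxed molecules of the two sides at B3LYP-D3(BJ)/def2-TZVP//B3LYP-D3(BJ)/def2-SVP in the gas phase and a -0.9 kcal/mol reaction energy in electronic energy between the separate, relaxed molecules of the two sides at ωB97X-D/6-311+G(d,p)//B3LYP-D3(BJ)/def2-SVP in the gas phase. The column closes with a -0.8 kcal/mol reaction energy in electronic energy between the separate, relaxed molecules of the two sides at ωB97X-D/def2-SVP//B3LYP-D3(BJ)/def2-SVP in the gas phase and a -1.0 kcal/mol reaction energy in electronic energy between the separate, relaxed molecules of the two sides at ωB97X-D/def2-TZVP//B3LYP-D3(BJ)/def2-SVP in the gas phase.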